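`CC(C)/[CH:1]=[S+:6]/[O-:8].O=C[CH:4]=[CH2:3]`

The bonds change in a ring of five reacting atoms at the saddle point, C1, S6, O8, C4 and C3, and the reaction as drawn carries these labels: `CC(C)/[CH:1]=[S+:6]/[O-:8].O=C[CH:4]=[CH2:3]>>CC(C)[C@H:1]1[S:6][O:8][C@H:4](C=O)[CH2:3]1`.

The step drawn here, read from left to right, is a 1,3-dipolar cycloaddition of a sulfine (a thiocarbonyl oxide) to an alkene.

What are the two molecules? The sulfine is `CC(C)/[CH:1]=[S+:6]/[O-:8]`. Its chain of three reacting atoms runs from C1 through S6 to O8, with a double bond between C1 and S6 and a single bond between S6 and O8. S6 bears a formal plus charge and O8 a formal minus charge. The alkene is `O=C[CH:4]=[CH2:3]`. Its double bond joins C3, a methylene end, to C4.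

Which groups sit on the reacting atoms? C1 carries one hydrogen and an isopropyl group. S6 and O8 carry no substituent at all. C3 carries two hydrogens. C4 carries one hydrogen and a formyl group, whose carbon stands directly next to C4.

What is joined to what? Two bonds form. C1-C3 is a new bond between the substituted carbon of the sulfine and the methylene end of the alkene. O8-C4 is a new bond between the oxygen of the sulfine and the alkene carbon that bears the formyl group.

What happens to the bonds already there? No bond breaks. C1-S6 drops to a single bond, and C3-C4 drops to a single bond. S6-O8 is drawn as a single bond on both sides, and the formal charges on S6 and O8 are absent from the product as drawn. No bond inside the isopropyl group or the formyl group changes.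

What does the product look like? It is `CC(C)[C@H:1]1[S:6][O:8][C@H:4](C=O)[CH2:3]1`, in which C1, S6, O8, C4 and C3 make a closed ring. Sulfur and oxygen stand side by side in that ring, and C3 is a methylene group between C1 and C4. The isopropyl group stays on C1 and the formyl group on C4, both outside the ring, and C1 and C4 are drawn as stereocentres.

What shape does the transition state have? It is exo, with the C=O of the formyl group s-cis to the reacting C3-C4 double bond.

Energies are electronic, at B3LYP-D3(BJ)/def2-SVP in the gas phase, counted from the complex of the two partners; how far a bond has come means the share made of its change in Wiberg bond order between the path's two ends. The step has a barrier of 12.5 kcal/mol and a reaction energy of -35.6 kcal/mol. The saddle point has C1-C3 at 2.04 Å (bond order 0.49) and O8-C4 at 2.35 Å (bond order 0.25).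

On the mean the two forming bonds have come 37% of their way at the saddle point; the 299 steps of its class computed alike show a median of 37%, eight of ten between 33% and 39%: this step lies inside that span. Of these steps the half with a reaction energy of -30.6 kcal/mol or under has its saddle points at a median of 36%, the other half at 38%: in this class the bonds have come less far at the saddle points of the more downhill steps; this step is of the more downhill half. Taken class by class, 87 classes computed alike: the classes' saddle points lie at a median of 27% in the third with the most downhill median reaction energies (-107.9 kcal/mol to -31.5 kcal/mol), 39% in the middle third, 51% in the third at the uphill end (-9.5 kcal/mol to +39.7 kcal/mol); this step's class, at -30.6 kcal/mol, belongs to the middle third; for related steps textbooks know this direction, the more downhill the earlier the saddle point, as the Hammond postulate. The def2-SVP basis is too small for the bonds of oxidised sulfur. With the geometries unchanged, a better level, ωB97M-V/def2-TZVP, gives this step a barrier of 20.8 kcal/mol and a reaction energy of -30.9 kcal/mol. At ωB97M-V/def2-TZVP the median reaction energy for this step's class would be about -27 kcal/mol in place of -30.6 kcal/mol.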